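`[CH:8]#[N+:6][S-:7].CO[C:3]1=[CH:2]CCC1=O>>CO[C@:3]12C(=O)CC[C@H:2]1[S:7][N:6]=[CH:8]2`

`[CH:8]#[N+:6][S-:7].C[C:3]1=[CH:2]CCC1=O>>C[C@@:3]12C(=O)CC[C@@H:2]1[S:7][N:6]=[CH:8]2`

Each of the two reactions drawn here, read from left to right, is a 1,3-dipolar cycloaddition of a nitrile sulfide to an alkene.

In the methoxy member and the methyl member alike, the nitrile sulfide is the same molecule: a chain of three atoms, C8-N6-S7, with a hydrogen on C8, a formal positive charge on N6 and a formal negative charge on S7. Its partner in each case is a five-membered ring ketone with one carbon-carbon double bond in the ring. That double bond runs between C3 and C2; C3 stands next to the carbonyl carbon, and C2 carries a hydrogen. In both reactions two bonds form, C8-C3 and S7-C2, and none breaks. C3-C2 drops to a single bond. C8-N6, drawn triple in the nitrile sulfide, is drawn double in the product. The one group that is changed is the substituent on C3: a methoxy group, attached through its oxygen, in the methoxy member, and a methyl group in the methyl member. It stands directly on an atom that forms a new bond, and it stays there in the product. Each product holds two fused five-membered rings: the ketone ring and a new ring containing the sulfur, the nitrogen and a carbon-nitrogen double bond.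

A barrier means, for both members, the height above the separated molecules; two barriers that lie 1.0 kcal/mol or less apart count as too close to call; electronic energy and the level B3LYP-D3(BJ)/def2-SVP hold for every barrier here; both media are asked on one set of geometries, optimised in the gas phase.

The methoxy member's barrier stands at 6.5 kcal/mol and the methyl member's at 3.4 kcal/mol in the gas phase: the methyl member has the lower one, by 3.1 kcal/mol.

In a conductor-like polarizable continuum model of acetonitrile the calculation gives 11.8 kcal/mol for the methoxy member and 7.0 kcal/mol for the methyl member: the two lie 4.8 kcal/mol apart, and the methyl member has the lower barrier.

The methoxy member's barrier moves by +5.3 kcal/mol from the gas phase to the conductor-like model of acetonitrile, the methyl member's by +3.6 kcal/mol; with its sign, as the methyl member's barrier less the methoxy member's, the gap reads -3.1 kcal/mol and then -4.8 kcal/mol: a move of 1.7 kcal/mol.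

With 522 pairs of 364 reactions of this class counted, a barrier's move has a median size of 2.9 kcal/mol, a gap's move one of 0.6 kcal/mol, and eight of ten gaps move by no more than 1.2 kcal/mol; of the 284 pairs whose gap is called in the gas phase, the order is kept in the conductor-like model of acetonitrile by 235, turned round by 1 and too close to call for 48; the count holds this pair too.

Turning to a further pair of the class, carry the gap over from the gas phase to the conductor-like model of acetonitrile unchanged and allow 1.2 kcal/mol, which covers eight cases of ten; a single barrier is another matter: its median move, 2.9 kcal/mol, is at least twice the gap's, 0.6 kcal/mol; none of these numbers says how accurate the continuum model is.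

Here the gap moves by 1.7 kcal/mol and so lies beyond the 1.2 kcal/mol that eight of ten keep; the pair's order holds: the methyl member has the lower barrier in the gas phase and in the conductor-like model of acetonitrile.

How often such an estimate holds was counted on some computed cases of the class; for further cases it may hold less often.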